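Question: for the rearrangement `C[C:3](=O)[N:5](O)[CH:8]=[O:2]>>C[C:3](=O)[O:2]/[CH:8]=[N:5]\O`, how high is the barrier, how long are the two partial bonds at the saddle point, and where on the path does the saddle point lie?

On seeing the structures, the forecaster thought of an acyl shift, in which the acetyl carbon C3 would leave the nitrogen N5 and settle on the formyl oxygen O2. The drawn structures say this much: in `C[C:3](=O)[N:5](O)[CH:8]=[O:2]` the nitrogen N5 carries a hydroxyl group, the acetyl carbon C3 and the formyl carbon C8. In `C[C:3](=O)[O:2]/[CH:8]=[N:5]\O` the acetyl group sits on O2. The bond C3-O2 forms and the bond N5-C3 breaks. The bond N5-C8 rises to a double bond, and the bond C8-O2 drops to a single bond. The reacting atoms C3, N5, C8 and O2 close a ring of four atoms at the transition state.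

The forecaster reasoned that such a small ring should be costly to reach. It thought the formyl oxygen would be a weak nucleophile, since its lone pair was mistakenly pictured as shared with the formamide unit; in an amide it is the nitrogen's lone pair that is shared, which adds electron density to the oxygen. The forecaster judged the nitrogen a fair leaving group, but it expected the cleavage of an amide bond by a mere carbonyl oxygen to be demanding. From these points the forecaster concluded that the barrier would be that of a four-centre acyl transfer running in one act. The forecaster pictured C3 as bound to N5 and O2 alike on the way across, so it expected the two partial bonds to have almost the same length. The forecaster assumed that the two sides of the reaction would differ little in energy, so the saddle point should lie in the middle of the path.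

Now to the calculation, beginning with the geometry. The breaking bond starts from N5-C3 at 1.39 Å at the reactant end of the path, and the optimised saddle point has N5-C3 at 2.44 Å at the transition state. On this bond, the forecast of 1.80 Å for N5-C3 was 0.64 Å too short. The forming bond stands in the same structure with C3-O2 at 2.12 Å. The forecast of 1.82 Å for C3-O2 was 0.30 Å too short.

How far have the bonds come? For what comes next, charges are IAO charges and bond orders are Wiberg bond orders in the IAO basis, at B3LYP-D3(BJ)/def2-SVP. By this count N5-C3 has made 90% of its change in bond order at the transition state, while C3-O2 has made 15% of its change in bond order. The ring bond N5-C8 shows a bond order of 1.35 for N5-C8, and its neighbour shows a bond order of 1.23 for C8-O2. For the pair of bonds that are made and broken, the two forming and breaking bonds have made 53% of their change in bond order on average. As to the place of the saddle point on the path, the blind forecast that the transition state would be central holds: the saddle point is central.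

The energy remains. As a convention, unless something else is named, an energy here is an electronic energy at M06-2X/def2-TZVP on geometries from B3LYP-D3(BJ)/def2-SVP in the gas phase, and a barrier is counted from the minimum at the reactant end of the path. The products lie at a reaction energy of 12.7 kcal/mol in electronic energy between the minima at the two ends of the path at M06-2X/def2-TZVP//B3LYP-D3(BJ)/def2-SVP in the gas phase. At this level the two sides lie further apart in energy than the forecaster assumed. Across the three methods, the barrier in electronic energy above the minimum at the reactant end of the path in the gas phase, always with the saddle point and the minima on both sides as optimised at B3LYP-D3(BJ)/def2-SVP, comes to 65.3 kcal/mol at B3LYP-D3(BJ)/def2-SVP, 65.2 kcal/mol at ωB97M-V/def2-TZVP and 67.0 kcal/mol at M06-2X/def2-TZVP. For the height of the climb, the blind forecast of 40.0 kcal/mol for the barrier in electronic energy above the minimum at the reactant end of the path at M06-2X/def2-TZVP//B3LYP-D3(BJ)/def2-SVP in the gas phase was 27.0 kcal/mol too low.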